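The case is the indole sulfonamide `[CH2:3]1[CH2:6][N:8]([CH2:4][CH2:7][C:5]1([F:1])[F:2])S(=O)(=O)c1c2c([nH]c1C(N)=O)ccc(c2)Br`. From the bromine on the benzene ring of the indole, the drawing crosses the ring fusion to the pyrrole ring, where the carbon next to the ring nitrogen carries a carboxamide and the carbon after it carries a sulfonyl group. The sulfur is bonded to N8, the nitrogen of a saturated ring whose atoms run N8-C6-C3-C5-C7-C4 and back to N8, and C5 carries F1 and F2. The motion is a piperidine ring moving out of its chair. F2 on C5 is axial and F1 on C5 is equatorial in the starting chair. Whether this chair is the lower of the two was not computed. The neural network potential OrbMol v2 produced both geometries and energies.

The forecaster treated the ring as an ordinary saturated ring and started from the familiar cost of leaving a chair, first to a half-chair-like top and then on to a twist-boat. The strongly withdrawing sulfonyl group on N8 was judged to flatten that nitrogen and draw its lone pair toward sulfur, leaving torsions about N8-C4 and N8-C6 soft and suiting the flattened transition region, which promised a slightly reduced barrier. At C5 the forecaster reasoned that the gem-difluoro centre opened the ring angle and removed hydrogen eclipsing at that corner, for a small reduction in both barrier and twist-boat energy. The fluorines were thought merely to trade their places for pseudo positions, with some shift in dipole alignment against the sulfonyl group. The carboxamide hydrogen was pictured bonding to a sulfonyl oxygen, a contact likely to survive the motion, though the sulfonyl group might need to reorient and the indole might add a little strain near C4 and C6 in the twist form. On balance the forecaster committed to a barrier a little under the parent value and a twist-boat somewhat under its usual cost as well.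

The potential approximates ωB97M-V/def2-TZVPD. The two minima are a chair and a twist-boat. The ring's puckering amplitude goes from 0.54 Å in the chair to 0.56 Å at the top and to 0.77 Å in the twist-boat. The angle sum at N8 is about 345° in the chair, 350° at the top and about 345° in the twist-boat. Barriers start from the first minimum, in gas-phase electronic energy. The path crosses a saddle point 11.0 kcal/mol above the start. The path was traced from a single starting conformer. The forecast of 9.6 kcal/mol for the barrier was 1.4 kcal/mol too low. Counted from the start, the final form is 5.4 kcal/mol higher. The twist-boat is held by 5.6 kcal/mol for the reverse step. The guess for end minus start, 4.6 kcal/mol, ended up 0.8 kcal/mol too low. The opposite chair lies beyond this step and was left out.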